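In `Cl[C:4](=[CH2:5])[CH2:1][CH2:8][C:9](Cl)=[CH2:2]>>Cl[C:4]([CH2:5][CH2:2][C:9](Cl)=[CH2:8])=[CH2:1]` the bond to be made is C5-C2 and the bond to be broken is C1-C8.

As drawn, from left to right, this step is a Cope rearrangement.

What is the molecule on the left? It is an open chain of six carbon atoms with a double bond at each end. C5 and C2 are the methylene ends, C5 double-bonded to C4 and C2 double-bonded to C9. C4 and C9 each bear one chlorine atom. C1 and C8 are the two methylene groups inside the chain: C1 is joined to C4, C8 is joined to C9, and C1 is joined to C8.

Which bonds change? C5-C2 forms between the two methylene ends, and C1-C8 breaks. C4-C1 rises to a double bond, and so does C8-C9. C5-C4 drops to a single bond, and so does C9-C2.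

Where do the chlorine atoms stand in all this? Each stays on its carbon, and no hydrogen moves. C4 lies between C5 and C1, and C9 lies between C2 and C8, so each chlorine-bearing carbon has one end of the forming bond on one side and one end of the breaking bond on the other.

What shape do the reacting atoms take at the saddle point? C5, C4, C1, C8, C9 and C2 form a ring of six atoms there, a boat.

What is new in the product? C5 and C2 are now the two methylene groups inside the chain, joined to each other, while C1 and C8 are the methylene ends of the new double bonds to C4 and C9. Read with its labels removed, the product is the same molecule as the reactant.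

Geometries from B3LYP-D3(BJ)/def2-SVP; on them electronic energies in the gas phase, barriers from the reactant at its lowest located minimum.

-0.6 kcal/mol: by so much this step's barrier moves from B3LYP-D3(BJ)/def2-SVP, 40.1 kcal/mol, to B3LYP-D3(BJ)/def2-TZVP, 39.5 kcal/mol.

Of its class 506 steps are computed alike: for them that move has a median of -0.3 kcal/mol, and eight of ten lie between -1.0 kcal/mol and +0.7 kcal/mol: this step lies inside that span.

The class's median move, -0.3 kcal/mol, is small: what counts on a next step of this class computed alike is the allowance: the barrier at B3LYP-D3(BJ)/def2-SVP with the median added came within 1.0 kcal/mol of the barrier at B3LYP-D3(BJ)/def2-TZVP in eight of ten or more of these steps.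

On this step itself 40.1 kcal/mol with the median added gives 39.8 kcal/mol, 0.3 kcal/mol from the 39.5 kcal/mol at B3LYP-D3(BJ)/def2-TZVP: within that allowance.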